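Which bonds have to be made and broken here, and between which named atoms? Keep your eye on the labels in the reaction as drawn: `FC(F)[CH2:7][OH:4].C/[CH:3]=[N:9]/c1ccc(F)cc1>>FC(F)[CH:7]=[O:4].C[CH2:3][NH:9]c1ccc(F)cc1`. As drawn, from left to right, this step is an uncatalysed transfer of two hydrogens from an alcohol to an imine.

Start with the hydrogens, and you find four bonds to name. H7-C7 breaks and O4-H4 breaks. H7-C3 forms and H4-N9 forms. You can trace each hydrogen from there: H7 passes from C7 to C3, and H4 passes from O4 to N9. What happens between the heavier atoms? C7-O4 rises to a double bond, and C3-N9 drops to a single bond.

Now, what are the two molecules on the left? One is an alcohol, `[OH:4][CH2:7]C(F)F`. Its oxygen, O4, carries H4, and C7 carries O4, H7 and a second hydrogen. The fourth neighbour of C7 is a carbon bearing two fluorines and one hydrogen. The other is an imine, `C/[CH:3]=[N:9]/c1ccc(F)cc1`. Its carbon, C3, carries a methyl group and one hydrogen, while N9 is bonded to a phenyl ring with a fluorine on the ring carbon para to N9. Every species in the drawing is neutral.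

And what do you get on the right? One product is an aldehyde, `[O:4]=[CH:7]C(F)F`, in which C7 is the carbonyl carbon and O4 the carbonyl oxygen. The other is an amine, `C[CH2:3][NH:9]c1ccc(F)cc1`, in which C3 is the methylene carbon of an ethyl group and N9 carries the former H4.

Reaction energies are differences between the separate, relaxed molecules of the two sides; the comparison is of electronic energies in the gas phase; the two levels differ in how the energy is computed, not in the structures: the geometries are those of B3LYP-D3(BJ)/def2-SVP. From B3LYP-D3(BJ)/def2-SVP to ωB97M-V/def2-TZVP this step's reaction energy goes from 0.8 kcal/mol to 2.6 kcal/mol: a shift of +1.8 kcal/mol. For this class (188 counted steps), the shift has its median at +1.7 kcal/mol; +0.2 kcal/mol to +2.8 kcal/mol holds eight of ten; not among those counted, this step lies inside that span. For a further step of this class, add 1.7 kcal/mol to the value at B3LYP-D3(BJ)/def2-SVP, and the result estimates that step's reaction energy at ωB97M-V/def2-TZVP, give or take 1.5 kcal/mol, that span's farthest reach from its median; it is the shift's spread that the margin measures: how near either level comes to the true value is another matter; 1.5 kcal/mol of margin on a median of 1.7 kcal/mol is more than half: what carries to a further step is the direction of the shift more than its size. On this step: 0.8 kcal/mol plus 1.7 kcal/mol gives 2.5 kcal/mol; the value computed at ωB97M-V/def2-TZVP is 2.6 kcal/mol, 0.1 kcal/mol away, inside the margin; if the 1.7 kcal/mol is left out, the gap comes to 1.8 kcal/mol.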